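Start with the ether as drawn, `COC[c:6]1c[c:9]([O:12][CH2:3][CH:11]=[CH2:4])[cH:8][cH:7][cH:5]1`. An allyl group hangs on O12 through the methylene carbon C3, and O12 sits on ring carbon C9. Next to C9 is C8, a ring carbon that carries only a hydrogen. The methoxymethyl group is attached at C6, across the ring from C8. In the product `COC[C:6]1=C[C:9](=[O:12])[C@@H:8]([CH2:4][CH:11]=[CH2:3])[CH:7]=[CH:5]1` the allyl group has moved onto the ring. The bond C8-C4 forms and the bond O12-C3 breaks. C9-O12 rises to a double bond, and so does C3-C11, while C11-C4 drops to a single bond. The six-membered carbon ring of the product is a dienone. At the transition state six of the labelled atoms form a ring in a chair shape.

The forecaster reasoned that the main cost on the way up would be a partial loss of the benzene ring's stabilisation plus the stretching of the carbon-oxygen bond. It thought that the new carbon-carbon bond and the nascent carbonyl would pay back only part of that. The side chain at the far carbon was expected to change almost nothing. For the reaction energy the forecaster argued that the gain from the carbonyl and the new sigma bond should be largely cancelled by giving up the benzene ring, and it expected a net release of energy.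

A word on conventions: what follows is electronic energy at ωB97M-V/def2-TZVP on geometries from B3LYP-D3(BJ)/def2-SVP in the gas phase wherever nothing else is named, with each barrier counted from the reactant at its lowest located minimum. The saddle point comes out with a barrier of 40.0 kcal/mol in electronic energy above the reactant at its lowest located minimum at ωB97M-V/def2-TZVP//B3LYP-D3(BJ)/def2-SVP in the gas phase. On the height of the climb, the blind forecast of 31.0 kcal/mol for the barrier in electronic energy above the reactant at its lowest located minimum at ωB97M-V/def2-TZVP//B3LYP-D3(BJ)/def2-SVP in the gas phase lies 9.0 kcal/mol under the calculated value. For the balance between the two sides, the computed result is an 8.1 kcal/mol reaction energy in electronic energy between the separate, relaxed molecules of the two sides at ωB97M-V/def2-TZVP//B3LYP-D3(BJ)/def2-SVP in the gas phase. The blind forecast of -6.0 kcal/mol for the reaction energy in electronic energy between the separate, relaxed molecules of the two sides at ωB97M-V/def2-TZVP//B3LYP-D3(BJ)/def2-SVP in the gas phase lies 14.1 kcal/mol under the calculated value.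

The same saddle point can be quoted in other kinds of energy. Adding the vibrations at rest, going from electronic energy to electronic energy with zero-point energy at B3LYP-D3(BJ)/def2-SVP in the gas phase lowers the barrier, counted from the reactant at its lowest located minimum, by 1.4 kcal/mol. One step further, going from electronic energy to enthalpy at B3LYP-D3(BJ)/def2-SVP in the gas phase lowers the barrier, counted from the reactant at its lowest located minimum, by 1.8 kcal/mol. With entropy included, going from electronic energy to free energy (harmonic, 1 atm) at B3LYP-D3(BJ)/def2-SVP in the gas phase moves the barrier, counted from the reactant at its lowest located minimum, by 0.3 kcal/mol, which counts as about the same. The treatment of low modes after Grimme lets each vibration's entropy lie between that of a harmonic oscillator and that of a free rotor, closer to the rotor the softer the vibration, while zero-point energy and enthalpy stay harmonic. With that treatment and the other standard state the optimised structures yield a barrier of 39.2 kcal/mol in free energy (low modes after Grimme, 1 M) above the reactant at its lowest located minimum at ωB97M-V/def2-TZVP//B3LYP-D3(BJ)/def2-SVP in the gas phase.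

The starting point of the count is the remaining choice. Following the path back from the saddle point leads to a minimum of its own, and from there the calculation finds a barrier of 39.3 kcal/mol in electronic energy above the minimum at the reactant end of the path at ωB97M-V/def2-TZVP//B3LYP-D3(BJ)/def2-SVP in the gas phase.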